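`FC(F)(F)[C:8]1=[C:2](C(F)(F)F)[C@@H:1]2O[C@H:3]1[CH:4]=[CH:6]2>>FC(F)(F)[C:8]#[C:2]C(F)(F)F.o1[cH:1][cH:6][cH:4][cH:3]1`

`Fc1cc(F)cc([C@:1]23O[C@H:3]([CH:4]=[CH:6]2)[C:8](C(F)(F)F)=[C:2]3C(F)(F)F)c1>>Fc1cc(F)cc(-[c:1]2o[cH:3][cH:4][cH:6]2)c1.FC(F)(F)[C:8]#[C:2]C(F)(F)F`

The two reactions shown share their class: either one, taken from left to right as drawn, is a retro-Diels-Alder loss of an alkyne from a 7-oxanorbornadiene to a furan.

In both the hydrogen member and the 3,5-difluorophenyl member, the left-hand side is one molecule built on the same skeleton: a six-membered carbon ring bridged by one oxygen atom, with a trifluoromethyl group on each carbon of one of its two ring double bonds. The right-hand side of each holds two molecules, a furan and an alkyne with a trifluoromethyl group on each end. C1 and C3 are the bridgehead carbons, each bonded to the oxygen, and C2 and C8 are the carbons that bear the trifluoromethyl groups. Two bonds break, C1-C2 and C3-C8, and the two molecules of the right-hand side are separate. C8-C2 is a double bond on the left-hand side and a triple bond on the right-hand side. In the furan ring, C1-C6 rises to a double bond, C4-C3 rises to a double bond, and C6-C4 drops to a single bond. The one group changed is the substituent on C1: a hydrogen atom in the hydrogen member, a 3,5-difluorophenyl ring in the 3,5-difluorophenyl member. On the left-hand side this group sits on C1, an atom whose bonds change, and next to C2 and C6. On the right-hand side it sits on the same atom, now a furan ring carbon bonded to the oxygen, and the alkyne does not carry it.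

A difference of 1.0 kcal/mol or less is too close to call; above that, the lower reaction energy is the more negative or less positive one; the same structures, those optimised in the gas phase, are used in both media; neither the kind of energy nor the level changes: each number is an electronic reaction energy at B3LYP-D3(BJ)/def2-SVP; both reaction energies are defined alike: the difference between the separate, relaxed molecules of the two sides, with the left-hand side subtracted.

The hydrogen member has a reaction energy of 23.4 kcal/mol in the gas phase, the 3,5-difluorophenyl member one of 19.6 kcal/mol; the two differ by 3.8 kcal/mol, with the 3,5-difluorophenyl member the lower.

The reaction energies in a conductor-like polarizable continuum model of toluene are 24.1 kcal/mol (the hydrogen member) and 20.1 kcal/mol (the 3,5-difluorophenyl member): a difference of 4.0 kcal/mol, and the 3,5-difluorophenyl member lies lower.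

On paper, the 3,5-difluorophenyl member's reaction forwards and the hydrogen member's backwards add up to an exchange, whose energy is the 3,5-difluorophenyl member's reaction energy less the hydrogen member's.

The hydrogen member's reaction energy shifts by +0.7 kcal/mol between the gas phase and the conductor-like model of toluene; the 3,5-difluorophenyl member's shifts by +0.5 kcal/mol; the difference was -3.8 kcal/mol and becomes -4.0 kcal/mol: a change of 0.2 kcal/mol.

In this class, where 202 pairs of 157 reactions are counted, 0.2 kcal/mol is the median size of a difference's change, 0.6 kcal/mol that of a reaction energy's shift; in eight pairs out of ten the change is 0.4 kcal/mol or less; for the 108 pairs that can be ranked in the gas phase, the ranking in the conductor-like model of toluene is the same in 101, reversed in none and too close to call in 7; that count includes this pair.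

Given a further pair from this class, no correction is applied: the difference in the gas phase is taken over in the conductor-like model of toluene, and eight times out of ten that misses by 0.4 kcal/mol or less; the lower member stays the lower in 101 of 108 pairs that can be ranked; for a single reaction energy the median shift is 0.6 kcal/mol, two times the difference's 0.2 kcal/mol or more; the accuracy of the continuum model is not what these counts test.

The rule, applied to this pair, misses by 0.2 kcal/mol, within the 0.4 kcal/mol allowed; the 3,5-difluorophenyl member stays the lower member, in the gas phase and in the conductor-like model of toluene.

How often such an estimate holds was counted on some computed cases of the class; for further cases it may hold less often.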